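Start with what you can read off the drawing. Here is the aryl case: `Clc1cccc([N:5]=[N+:1]=[N-:7])c1.C=CC(=O)[CH:6]=[CH2:3]>>C=CC(=O)[C@H:6]1[N:7]=[N:1][N:5](c2cccc(Cl)c2)[CH2:3]1`. On the azide, `Clc1cccc([N:5]=[N+:1]=[N-:7])c1`, N5 carries the 3-chlorophenyl group and N7 is the terminal nitrogen. On the partner, `C=CC(=O)[CH:6]=[CH2:3]`, C6 bears the carbonyl group and C3 is a methylene end. Two bonds form, N5-C3 and N7-C6, and the product ring has five atoms.

What is changed? In the other member, `CC[N:5]=[N+:1]=[N-:7]` takes the place of the aryl azide, with an ethyl group on N5. The group sits directly on an atom that forms a new bond.

What would you expect from the structures alone? The forecaster reasoned that the ketone would draw density out of the alkene, and that the barrier would fall as the azide became a better donor and easier to bend. It reasoned that an ethyl group would leave the density on the terminal nitrogens. The forecaster expected the 3-chlorophenyl group to pull density into its ring and to stiffen the azide. The forecaster concluded that the ethyl member would have the lower barrier, and it also guessed the size of the gap.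

Now to the calculation: the level is ωB97M-V/def2-TZVP//B3LYP-D3(BJ)/def2-SVP in the gas phase, the energies are given in electronic energy and a barrier is counted from the separated molecules, unless something else is named. The blind forecast that the ethyl member would have the lower barrier holds: the barrier in electronic energy above the separated molecules at ωB97M-V/def2-TZVP//B3LYP-D3(BJ)/def2-SVP in the gas phase for the ethyl member, 11.9 kcal/mol, is lower than that for the 3-chlorophenyl member, 15.1 kcal/mol. On the size of the gap, the blind forecast of 1.5 kcal/mol for the gap by which the ethyl member would lie below the other, both barriers taken in electronic energy above the separated molecules at ωB97M-V/def2-TZVP//B3LYP-D3(BJ)/def2-SVP in the gas phase, came out 1.7 kcal/mol too small, which counts as a hit. How do the two barriers stand, then? The calculation has it that the barrier in electronic energy above the separated molecules at ωB97M-V/def2-TZVP//B3LYP-D3(BJ)/def2-SVP in the gas phase of the 3-chlorophenyl member lies 3.2 kcal/mol above that of the ethyl member.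

Now look at each transition state. The charges are IAO charges and the bond orders are of Wiberg's kind, in the IAO basis, at B3LYP-D3(BJ)/def2-SVP. The transition state is early in both members. Take N5-C3, the bond at the changed atom, then N7-C6 at the other end of the azide. How far has each come, and what charges do you find? The two members are about the same in the share of its change in bond order that N5-C3 has made, the share of its change in bond order that N7-C6 has made, the charge on N7, the charge on C3 and the charge on C6, all at the transition state. What about N5 itself, the atom that carries the group? Set side by side, the two structures show N5 with a charge of -0.17 e at the transition state of the ethyl member and N5 with a charge of -0.15 e at the transition state of the 3-chlorophenyl member.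

Where does the step end? The reaction energy in electronic energy between the separate, relaxed molecules of the two sides at ωB97M-V/def2-TZVP//B3LYP-D3(BJ)/def2-SVP in the gas phase for the ethyl member, -30.7 kcal/mol, and that for the 3-chlorophenyl member, -31.0 kcal/mol, are about the same.

And how does the pair of barriers look with the method that gave the geometries? The barrier in electronic energy above the separated molecules at B3LYP-D3(BJ)/def2-SVP in the gas phase for the 3-chlorophenyl member, 9.3 kcal/mol, is higher than that for the ethyl member, 6.0 kcal/mol.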